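`CC(=O)O[C:4]([CH:3]=[CH2:6])=[CH2:2].O=C/[CH:1]=[CH:5]/Cl`

As drawn, the acetoxy group is bonded through its single-bonded oxygen to C4 of the diene `CC(=O)O[C:4]([CH:3]=[CH2:6])=[CH2:2]`, an inner carbon of the four-carbon chain C2, C4, C3, C6. C3, the other inner carbon, carries one hydrogen, and C2 and C6 are the two methylene ends. The other reactant, `O=C/[CH:1]=[CH:5]/Cl`, is an alkene drawn (E), and each of its two carbons bears one hydrogen and one substituent: C1 carries the formyl group and C5 carries chlorine. The formyl group thus stands directly on a reacting atom, as do the chlorine and the acetoxy group, and all six reacting atoms are carbon.

In the one step drawn, a new bond C6-C5 forms between the methylene end next to C3 and the chlorine-bearing carbon, and a new bond C2-C1 forms between the methylene end next to C4 and the formyl-bearing carbon; in the same step C6-C3, C4-C2 and C5-C1 each drop to a single bond, and C3-C4 rises to a double bond. No bond is drawn as breaking outright.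

The product `CC(=O)O[C:4]1=[CH:3][CH2:6][C@H:5](Cl)[C@@H:1](C=O)[CH2:2]1` is a cyclohexene whose ring of six carbons runs C4, C3, C6, C5, C1, C2 and back to C4. The acetoxy group stays on C4, now a ring carbon of the double bond to C3. C2 and C6 remain methylene groups, now within the ring. Chlorine stays on C5 and the formyl group on C1, two neighbouring ring carbons, each with its configuration specified in the drawn product. C2 is the single ring atom between C1 and C4, and two ring atoms lie between C5 and C4 along either path around the ring.

A card of this reaction's class is counted over 50 reactions that we have computed ourselves, each with a path that joins its two ends; each is, as drawn, a Diels-Alder reaction; all of them are computed here along the path that puts the dienophile's carbonyl, cyano or nitro group exo (away from the diene's inner carbons) and places the carbon that bears it 1,3 to the diene's substituted carbon on the new ring, and pair a 2-substituted open-chain diene with an (E)-1,2-disubstituted alkene. The level is ωB97M-V/def2-TZVP//B3LYP-D3(BJ)/def2-SVP in the gas phase, the energies are electronic, and a barrier counts from the separated molecules. On the card the middle eight tenths of the barriers run from 16.4 kcal/mol to 24.2 kcal/mol, around a median of 19.4 kcal/mol. With each member left out in turn, the median of the others misses its barrier by 2.6 kcal/mol on the mean and comes within two kcal/mol for 54% of them. The card's estimate for this reaction, made without it, comes to 19.4 kcal/mol. The barrier from the calculation itself is 17.4 kcal/mol. Among the card's barriers this one lies inside the span that holds eight of ten. The estimate came out 2.0 kcal/mol too high, a miss smaller than the card's mean error of 2.6 kcal/mol. At the saddle point, for C6-C5 the card's middle eight tenths run from 2.07 Å to 2.18 Å, the card's estimate is 2.13 Å, the calculated length 2.10 Å; for C2-C1 the card's middle eight tenths run from 2.26 Å to 2.47 Å, the card's estimate is 2.38 Å, the calculated length 2.43 Å. The saddle point is early, judged by how far the bond changes have come.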